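The forecaster could see the two drawn structures, the list of bonds that change, and nothing of the energies or the geometry along the way. The reactant is `C[C:7](=O)[C:6](N)(N)[C:1](O)=[O:4]`. The product is `C[C:7](=O)[O:4][C:1](O)=[C:6](N)N`. In the reactant the acetyl carbon C7 is bonded to C6, and C6 also carries two amino groups and the acid carbon C1. In the product C7 sits on O4, the oxygen that was drawn doubly bonded to C1.

What has to happen can be read from the drawings. C6-C7 breaks and C7-O4 forms. C6-C1 rises to a double bond, and C1-O4 drops to a single bond. The reacting atoms C7, C6, C1 and O4 form a ring of four atoms at the saddle point.

How high would such a step be? The forecaster reasoned that a migration through four centres would be costly because the geometry should allow only poor orbital overlap. It thought the product side would be helped by the nitrogen lone pairs next to the new double bond, so the cost should be somewhat tempered. The forecaster judged that the amino groups would give little support to negative charge building on C6.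

Where would the saddle point lie? The forecaster assumed that the breaking and forming bonds would be alike in strength and that the two ends of the path would lie close in energy. The forecaster concluded that the transition state should be central, with both bonds about midway between bonded and nonbonded. It expected C6-C7 to be stretched and the C7-O4 contact to be still long.

Now the geometry of the optimised saddle point. The migrating carbon begins with C6-C7 at 1.56 Å at the reactant end of the path. On the way over, the breaking bond appears as C6-C7 at 2.31 Å at the transition state. For this separation, the forecast of 2.02 Å for C6-C7 came out 0.29 Å too short.

The other side of the ring comes next. The new contact stands as C7-O4 at 1.85 Å, and it ends as C7-O4 at 1.38 Å at the product end of the path. The blind forecast of 1.90 Å for C7-O4 at the transition state came out 0.05 Å too long, which counts as a hit.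

How high is the climb? A convention is needed here: barriers are counted from the minimum at the reactant end of the path; unless something else is named they are given in electronic energy, in the gas phase, at B3LYP-D3(BJ)/def2-SVP. The calculation finds a 62.4 kcal/mol barrier in electronic energy above the minimum at the reactant end of the path at B3LYP-D3(BJ)/def2-SVP in the gas phase. On the height, the blind forecast of 39.0 kcal/mol for the barrier in electronic energy above the minimum at the reactant end of the path at B3LYP-D3(BJ)/def2-SVP in the gas phase came out 23.4 kcal/mol too low. The two ends of the path are separated by a reaction energy in electronic energy between the minima at the two ends of the path at B3LYP-D3(BJ)/def2-SVP in the gas phase that comes to 20.7 kcal/mol. At this level the two ends lie further apart in energy than the forecaster assumed.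

How far have the bonds come at the top? In what follows, charges are IAO charges and bond orders are Wiberg bond orders in the IAO basis. The ring shows a C6-C7 bond order of 0.25 at the transition state and a C7-O4 bond order of 0.38. Counted as progress, C6-C7 has made 73% of its change in bond order, while C7-O4 has made 37% of its change in bond order. The two bonds that only change order appear with a C6-C1 bond order of 1.22 and a C1-O4 bond order of 1.22. Over the pair that forms and breaks, the two forming and breaking bonds have made 55% of their change in bond order on average. Concerning the place of the saddle point along the path, the blind forecast that the transition state would be central holds: this is a central transition state.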